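Start with what sits on the reacting atoms in `C[N:3]=[N+:2]=[N-:9].N#CC[C:4]1=[CH:1]CCCC1>>C[N:3]1[N:2]=[N:9][C@H:1]2CCCC[C@@:4]12CC#N`. N3 carries a methyl group. C4 carries a cyanomethyl arm, with a methylene between the cyano group and C4, and C1 carries a single hydrogen. The alkene sits inside a six-membered ring. As drawn, from left to right, this step is a 1,3-dipolar cycloaddition of an azide to an alkene. Partner A is `C[N:3]=[N+:2]=[N-:9]`, which bears N2, N3 and N9, and partner B is `N#CC[C:4]1=[CH:1]CCCC1`, which bears C1 and C4.

Which bonds have to change? Two bonds form, N3-C4 and N9-C1. They close a five-membered ring on the six-membered one. In the same step C4-C1 drops to a single bond, and so does N3-N2.

What would you say from the drawing alone? The forecaster reasoned that neither pairing of frontier orbitals would stand out strongly for this azide and this alkene. The forecaster judged that the approach of N3 would be difficult at a carbon bearing both the ring and the cyanomethyl arm. The forecaster expected the association of two molecules to cost entropy too. The forecaster mistook N9 for the more nucleophilic end of the dipole, which in an azide is the substituted nitrogen, N3. It expected the secondary carbon C1 to be the easier one to reach. The forecaster concluded that N9-C1 would be further developed and that N3-C4 would lag and be longer.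

Now go to the transition state, where the reacting atoms form a ring of five. How long are the two forming bonds? The optimised structure has lengths of 2.14 Å for N3-C4 and 2.09 Å for N9-C1 at the transition state. The forecast of 2.30 Å for N3-C4 was 0.16 Å too long. The forecast of 2.10 Å for N9-C1 was 0.01 Å too long, which counts as a hit. You can measure these against the product, which has an N3-C4 distance of 1.47 Å at the product end of the path and an N9-C1 distance of 1.49 Å.

Now the bond orders. The charges are IAO charges and the bond orders are of Wiberg's kind, in the IAO basis, at B3LYP-D3(BJ)/def2-SVP. At the saddle point you find an N3-C4 bond order of 0.33 at the transition state and an N9-C1 bond order of 0.40. N3-C4 has made 34% of its change in bond order, and N9-C1 has made 41% of its change in bond order. The calculation also assigns the path a synchronicity of 0.91 at the transition state. The blind forecast that N9-C1 would be further along than N3-C4 at the transition state has the numbers leaning in its favour: they put N9-C1 ahead, though not by enough on every measure for a firm call.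

Where does this point lie between the two ends? On average the two forming bonds stand at 38% of their change in bond order at the transition state, and the transition state is early. The path has a single stage. Which partner gives electrons on the way there? Partner B has given up 0.07 e of charge at the transition state, and partner A has taken up 0.07 e of charge at the transition state.

Now the energy. The level is ωB97X-D/def2-TZVP//B3LYP-D3(BJ)/def2-SVP in the gas phase, the energies are given in free energy (low modes after Grimme, 1 M) and a barrier is counted from the separated molecules, unless something else is named. For the climb the calculation gives a 35.8 kcal/mol barrier above the separated molecules, in free energy (low modes after Grimme, 1 M) at ωB97X-D/def2-TZVP//B3LYP-D3(BJ)/def2-SVP in the gas phase. The blind forecast of 32.0 kcal/mol for the barrier in free energy (low modes after Grimme, 1 M) above the separated molecules at ωB97X-D/def2-TZVP//B3LYP-D3(BJ)/def2-SVP in the gas phase was 3.8 kcal/mol too low.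

What does it cost to bend each partner into shape, and what comes back once they interact? The 24.3 kcal/mol of electronic energy to distort partner A, the 11.3 kcal/mol of electronic energy to distort partner B and the electronic interaction energy of -21.7 kcal/mol between them add up to the barrier of 13.9 kcal/mol in electronic energy above the separated molecules at B3LYP-D3(BJ)/def2-SVP in the gas phase.

And where does the step end? You finish with a -11.4 kcal/mol reaction energy between the separate, relaxed molecules of the two sides, in free energy (low modes after Grimme, 1 M) at ωB97X-D/def2-TZVP//B3LYP-D3(BJ)/def2-SVP in the gas phase.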